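`C[CH:2]=[C:7]=O.CC(C)(C)[CH:9]=[C:6]=O`

Let us look at what the structures give us before any calculation. Both reactions start from `C[CH:2]=[C:7]=O`, a ketene with a methyl group on its end carbon C2 and with C7 as its central carbon. The second ketene has C9 as its end carbon and C6 as its central carbon, and here lies the one change: in one member C9 bears a tert-butyl group, as in `CC(C)(C)C=C=O`, and in the other it bears a trifluoromethyl group, as in `O=C=CC(F)(F)F`. Labelled in full, the tert-butyl reaction is `C[CH:2]=[C:7]=O.CC(C)(C)[CH:9]=[C:6]=O>>CC(C)(C)[C@H:9]1[C:7](=O)[C@H:2](C)[C:6]1=O`. C2-C6 forms, C7-C9 forms, and C2-C7 and C9-C6 each drop to a single bond. The group we vary stands directly on C9, an atom that gains a bond, and C6 beside it gains one too. Each product is a four-membered ring with two ketone groups, `CC(C)(C)[C@H]1C(=O)[C@H](C)C1=O` in one member and `C[C@H]1C(=O)[C@H](C(F)(F)F)C1=O` in the other.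

The forecaster reasoned that the group on C9 would set how good an acceptor C6 is for C2. It expected a trifluoromethyl group to pull electron density out of its ketene and make C6 the keener partner for C2. A tert-butyl group should release electron density instead, and its size should get in the way when C9 swings in towards C7. The forecaster expected the trifluoromethyl member to have the lower barrier. It guessed a size for the gap as well.

What follows is electronic energy at ωB97M-V/def2-TZVP on geometries from B3LYP-D3(BJ)/def2-SVP in the gas phase wherever nothing else is named, with each barrier counted from the separated molecules. The blind forecast that the trifluoromethyl member would have the lower barrier holds: the barrier in electronic energy above the separated molecules at ωB97M-V/def2-TZVP//B3LYP-D3(BJ)/def2-SVP in the gas phase for the tert-butyl member, 18.5 kcal/mol, is higher than that for the trifluoromethyl member, 15.8 kcal/mol. As for the figure, the blind forecast of 5.0 kcal/mol for the gap by which the trifluoromethyl member would lie below the other, both barriers taken in electronic energy above the separated molecules at ωB97M-V/def2-TZVP//B3LYP-D3(BJ)/def2-SVP in the gas phase, came out 2.3 kcal/mol too large. In the calculation, the barrier in electronic energy above the separated molecules at ωB97M-V/def2-TZVP//B3LYP-D3(BJ)/def2-SVP in the gas phase of the tert-butyl member lies 2.7 kcal/mol above that of the trifluoromethyl member.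

Now we draw each transition state and walk round its reacting carbons, C9 and C6, then C2 and C7. The charges are IAO charges and the bond orders are of Wiberg's kind, in the IAO basis, at B3LYP-D3(BJ)/def2-SVP. We begin at C9, the carbon that carries the group we changed, where the charge on C9 at the transition state of the tert-butyl member, -0.32 e, is more positive than that at the transition state of the trifluoromethyl member, -0.41 e. Its neighbour C6 comes next, and the charge on C6 at the transition state of the tert-butyl member, 0.29 e, is more negative than that at the transition state of the trifluoromethyl member, 0.33 e. On the other ketene, the one with the methyl group, the two members are about the same in the charge on C2 and the charge on C7, all at the transition state.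

Now the two new bonds, C2-C6 and C7-C9, one member at a time. C2-C6 is further along than C7-C9 at the transition state of the tert-butyl member, and the two forming bonds have made 43% of their change in bond order on average at the transition state of the tert-butyl member. At the transition state of the trifluoromethyl member, C2-C6 is further along than C7-C9, and the two forming bonds have made 48% of their change in bond order on average at the transition state of the trifluoromethyl member. How evenly do the two bonds change? The synchronicity at the transition state of the trifluoromethyl member, 0.41, is larger than that at the transition state of the tert-butyl member, 0.35. And where on the path does each saddle point sit? The transition state is central in both members.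

Where does the step end, once the ring is closed? The reaction energy in electronic energy between the separate, relaxed molecules of the two sides at ωB97M-V/def2-TZVP//B3LYP-D3(BJ)/def2-SVP in the gas phase for the tert-butyl member, -30.5 kcal/mol, is lower than that for the trifluoromethyl member, -26.4 kcal/mol. We close on the two barriers, and the barrier in electronic energy above the separated molecules at B3LYP-D3(BJ)/def2-SVP in the gas phase for the tert-butyl member, 14.6 kcal/mol, is higher than that for the trifluoromethyl member, 12.6 kcal/mol.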